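In `C1COC([C:4]([CH:2]=[CH2:1])=[N+:3]=[N-:9])O1>>C1COC([C:4]2=[CH:2][CH2:1][N:9]=[N:3]2)O1`, the diazo carbon C4 carries a dioxolane ring, bonded to it through the acetal carbon between the two ring oxygens, and a vinyl group made up of C2 and C1. As drawn, from left to right, this step is a 1,5-electrocyclisation of a vinyldiazo compound to a 3H-pyrazole. The reactant is a diazo compound whose single ring is the dioxolane. The product, an isomer of the reactant, holds two five-membered rings joined by one carbon-carbon bond: the dioxolane and a ring with two neighbouring nitrogen atoms in it. One bond is new on the product side: C1-N9 forms, between the methylene end of the vinyl group and the terminal nitrogen of the diazo group. Neither atom of this new bond bears a substituent, and the dioxolane ring stands on C4, outside the pair that is joined. In the drawing, no connection between two atoms is lost; the remaining changes are changes of drawn bond order and of formal charge. C1-C2 drops to a single bond, and C2-C4 rises to a double bond. The carbon-nitrogen bond at C4 is drawn double in the reactant and single in the product. The plus charge on N3 and the minus charge on N9 of the diazo group are both gone from the product, which is drawn with neutral atoms throughout.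

Both reaction energies are taken between the reactant and the product, each at its lowest located minimum, the reactant side's energy being taken off the product side's; the level is B3LYP-D3(BJ)/def2-SVP in the gas phase, for geometries and harmonic frequencies too; throughout this class one molecule becomes another; free energies are for ideal gases at 298.15 K, each species at 1 atm. For this step the calculation gives a reaction energy of -5.9 kcal/mol in electronic energy and of -4.0 kcal/mol in free energy: its correction is +1.9 kcal/mol. By itself the entropy term is +1.5 kcal/mol: no molecule is gained or lost, so little free motion is traded for vibration or back; beside the entropy term stands +0.4 kcal/mol of zero-point energy and thermal enthalpy. Whatever the class, over 14,077 computed steps in which one molecule becomes another, the largest with 26 non-hydrogen atoms, the corrections have their median at 0.0 kcal/mol; -1.7 kcal/mol to +2.8 kcal/mol holds four in five; a step of an unknown class can go by its electronic reaction energy alone, give or take 2.8 kcal/mol. Narrowed to this class (97 counted steps) the median correction is +1.8 kcal/mol and four in five fall between +1.0 kcal/mol and +2.4 kcal/mol; the step told here stands inside that range. With the class known, add 1.8 kcal/mol to a further step's electronic reaction energy to get the one in free energy, with a margin of 0.8 kcal/mol, that range's farthest reach from its median; what the margin covers is the correction's spread, not the error of a reaction energy. Worked on this step, the rule by the count of molecules keeps -5.9 kcal/mol; computed: -4.0 kcal/mol; 1.9 kcal/mol apart, inside the count's margin of 2.8 kcal/mol. The class's rule on this step: -5.9 kcal/mol plus 1.8 kcal/mol gives -4.1 kcal/mol, 0.1 kcal/mol from the computed -4.0 kcal/mol, inside the class's margin of 0.8 kcal/mol; on this step the class's rule is the closer of the two. With the geometries unchanged, a better level, ωB97M-V/def2-TZVP, gives this step an electronic reaction energy of -13.7 kcal/mol.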